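`COc1ccc(/[C:2]([CH3:9])=[CH:3]/[CH:4]=[O:5])cc1`

Start with what sits around the reacting atoms. C2 carries the methyl carbon C9 and a benzene ring with a methoxy group opposite the point of attachment. C2 is double-bonded to C3, and C3 is joined to C4, the aldehyde carbon, whose oxygen is O5. H9 is one of the three hydrogens on C9.

The step as drawn is `COc1ccc(/[C:2]([CH3:9])=[CH:3]/[CH:4]=[O:5])cc1>>COc1ccc([C:2](=[CH2:9])/[CH:3]=[CH:4]\[OH:5])cc1`.

As drawn, from left to right, this step is a [1,5] sigmatropic shift of hydrogen from a methyl group, cis to the carbonyl group, to the oxygen of an enone or enal, giving a dienol.

As drawn, H9-C9 breaks and H9-O5 forms, C9-C2 rises to a double bond, C2-C3 drops to a single bond, C3-C4 rises to a double bond and C4-O5 drops to a single bond.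

The forecaster reasoned that trading the conjugated carbonyl for an enol would cost energy. An uphill step should have a transition state that looks like the product, so the forecaster expected a late one. The forecaster expected one stage through one saddle point because the motion of the hydrogen from C9 toward O5 would be continuous. The forecaster reasoned that H9-C9 would have to lengthen before H9 came close enough to O5 to bond, so the breaking bond should lead. The forecaster thought that the methoxy-bearing ring on C2 would lower the barrier somewhat. Yet the forecaster thought that the hydrogen would have to pass through an awkward geometry, which would keep the barrier from being small.

Now for the calculation, which follows H9 along the path between C9 and O5. The level is B3LYP-D3(BJ)/def2-SVP in the gas phase, the energies are given in electronic energy and a barrier is counted from the minimum at the reactant end of the path, unless something else is named. By bond order is meant the Wiberg bond order in the IAO basis.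

The place to look is the pair of bonds at H9, namely H9-O5 and H9-C9. 24% into the stretch of the path in which the bonds change, the electronic energy at B3LYP-D3(BJ)/def2-SVP in the gas phase stands at 17.2 kcal/mol above the minimum at the reactant end of the path; H9-O5 is 1.55 Å long (bond order 0.14), H9-C9 is 1.14 Å long (0.76).

Where does the transition state lie? The transition state is reached at 43% of the stretch of the path in which the bonds change. The blind forecast that the transition state would be late does not hold: at the transition state the two forming and breaking bonds stand, on average, at 53% of their change in bond order; under 40% counts as early and over 60% as late, so it is central; the per cent of the stretch measures something else, the place on the way.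

Do H9-C9 and H9-O5 change together or one after the other? H9-C9 and H9-O5 are about equally far along at the transition state. H9-C9 is half changed at 40% of the stretch of the path in which the bonds change, and H9-O5 is half changed at 42% of that stretch. The sequence: the blind forecast that H9-C9 would change before H9-O5 along the path stays open: the calculation does not settle it.

How high is the climb? It comes out as a barrier of 27.7 kcal/mol in electronic energy above the minimum at the reactant end of the path at ωB97M-V/def2-TZVP//B3LYP-D3(BJ)/def2-SVP in the gas phase. Beside it stands a barrier of 26.1 kcal/mol in electronic energy above the minimum at the reactant end of the path at B3LYP-D3(BJ)/def2-SVP in the gas phase. The blind forecast of 33.0 kcal/mol for the barrier in electronic energy above the minimum at the reactant end of the path at B3LYP-D3(BJ)/def2-SVP in the gas phase was 6.9 kcal/mol too high.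

On the shape of the climb, the blind forecast that the path would run in one stage holds: the path runs in one stage.

Now the other side of the transition state, again at H9-O5 and H9-C9. 74% into the stretch of the path in which the bonds change, the electronic energy at B3LYP-D3(BJ)/def2-SVP in the gas phase stands at 17.2 kcal/mol above the minimum at the reactant end of the path; H9-O5 is 0.99 Å long (bond order 0.73), H9-C9 is 1.75 Å long (0.11).

From the point at 74% of that stretch the energy has 6.4 kcal/mol yet to fall to the minimum at the product end of the path. The calculation gives a reaction energy that comes to 10.8 kcal/mol in electronic energy between the minima at the two ends of the path at B3LYP-D3(BJ)/def2-SVP in the gas phase.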